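We write the two starting rings side by side on the board, `CO[C:3]1=[C:2](OC)[C@@H:6](Oc2ccccc2)[C:4]1=O` and `CO[C:3]1=[C:2](OC)[C@H:6](OC(F)(F)F)[C:4]1=O`, and one thing separates them: the group on C6 is phenoxy in one and trifluoromethoxy in the other. Both groups are attached through an oxygen, so the atom bound to C6 is the same in each, and the difference lies beyond that oxygen. Everything else matches. Each ring has four carbons, with a methoxy group on each end of its double bond and a carbonyl group in the ring.

Now we draw the step itself, `CO[C:3]1=[C:2](OC)[C@@H:6](Oc2ccccc2)[C:4]1=O>>CO[C:3](/[C:2](OC)=[CH:6]/Oc1ccccc1)=[C:4]=O`, and the trifluoromethoxy member does the same thing. C4-C6 breaks. C4-C3 rises to a double bond, C2-C6 rises to a double bond, and C3-C2 drops to a single bond. The varied group therefore stands directly on a reacting atom: C6 loses a bond to C4 and gains double-bond character toward C2.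

That leaves us with three questions for the board. What does exchanging the group on C6 do to the barrier? What charge do the two ends of the breaking bond carry at the saddle point? And where does each step end?

Let us agree on our energies: unless something else is named, an energy here is an electronic energy at ωB97M-V/def2-TZVP on geometries from B3LYP-D3(BJ)/def2-SVP in the gas phase, and a barrier is counted from the minimum at the reactant end of the path. For the barrier, going from the phenoxy member to the trifluoromethoxy member raises the barrier in electronic energy above the minimum at the reactant end of the path at ωB97M-V/def2-TZVP//B3LYP-D3(BJ)/def2-SVP in the gas phase by 2.1 kcal/mol, from 29.3 kcal/mol to 31.4 kcal/mol.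

A barrier is one number for a whole step, and we want to look inside it, at the saddle point of each member. For the charges, the charges are IAO charges and the bond orders are of Wiberg's kind, in the IAO basis, at B3LYP-D3(BJ)/def2-SVP. Where on the path does each saddle point lie? The transition state is late in both members.

We take the breaking bond one end at a time, and the carbon carrying the varied group is the natural place to start. The charge on C6 at the transition state of the trifluoromethoxy member, -0.06 e, is more negative than that at the transition state of the phenoxy member, -0.03 e.

At the other end sits C4, the carbonyl carbon. The calculation puts 0.31 e on C4 at the transition state of the phenoxy member, and beside it stands 0.33 e on C4 at the transition state of the trifluoromethoxy member.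

Then we follow each path on to its open-chain product, the ring gone. The reaction energy in electronic energy between the minima at the two ends of the path at ωB97M-V/def2-TZVP//B3LYP-D3(BJ)/def2-SVP in the gas phase for the phenoxy member, 21.1 kcal/mol, is lower than that for the trifluoromethoxy member, 22.9 kcal/mol.

We close by writing the barriers once more, now from the calculation that supplied the geometries. It gives a 24.2 kcal/mol barrier in electronic energy above the minimum at the reactant end of the path at B3LYP-D3(BJ)/def2-SVP in the gas phase for the phenoxy member. Next to it on the board stands a 27.1 kcal/mol barrier in electronic energy above the minimum at the reactant end of the path at B3LYP-D3(BJ)/def2-SVP in the gas phase for the trifluoromethoxy member.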